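Could you walk me through this step, bond by bond, and tell me what the calculation makes of its two sides?

Gladly; begin at the reacting atoms of the step as drawn: `c1cc([C@H:8]2[CH:3]=[CH:4][CH2:1][N:5]=[N:7]2)co1>>c1cc(/[CH:8]=[CH:3]/[CH:4]=[CH2:1])co1.[N:7]#[N:5]`.

As drawn, from left to right, this step is a retro-Diels-Alder loss of dinitrogen from a 3,6-dihydropyridazine to a diene.

The reactant, `c1cc([C@H:8]2[CH:3]=[CH:4][CH2:1][N:5]=[N:7]2)co1`, holds a ring of six members: C8, C3, C4, C1, N5 and N7. C8 carries one hydrogen and a furan ring, joined through a furan carbon that is one atom removed from the oxygen. C1 is a methylene carbon with two hydrogens. N5 and N7 carry no hydrogen.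

The product side has two molecules. One is the open-chain diene `c1cc(/[CH:8]=[CH:3]/[CH:4]=[CH2:1])co1`, with its four-carbon chain running C8, C3, C4, C1. The other is dinitrogen, `[N:7]#[N:5]`.

Two bonds break: C8-N7 and C1-N5. C8-C3 rises to a double bond, C4-C1 rises to a double bond, and C3-C4 drops to a single bond. N5-N7 is drawn double in the ring and triple in dinitrogen. The new bonds are extra bonds between atoms that are already neighbours in the reactant. The C8-C3 double bond is drawn trans, and C8 is a stereocentre on the reactant side alone.

Energies, geometries and harmonic frequencies alike come from B3LYP-D3(BJ)/def2-SVP, gas phase; throughout this class one molecule becomes two; both reaction energies are taken between the separate, relaxed molecules of the two sides, the reactant side's energy being taken off the product side's.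

This step has an electronic reaction energy of -39.1 kcal/mol; with zero-point energy it stands at -43.3 kcal/mol: a correction of -4.2 kcal/mol.

Zero-point energy is what vibrations hold even at absolute zero; where one molecule splits, some of its vibrations turn into translation and rotation of the two parts, which takes from the product side's zero-point energy.

For the 8,144 computed steps of whatever class in which one molecule becomes two, the largest with 24 non-hydrogen atoms, the middle one of the corrections is -3.8 kcal/mol; four in five stay between -5.0 kcal/mol and -2.4 kcal/mol; a step of an unknown class can go by this: take 3.8 kcal/mol off its electronic reaction energy, give or take 1.4 kcal/mol.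

Counting this class alone, 345 steps give a median correction of -4.0 kcal/mol, four in five between -4.3 kcal/mol and -3.7 kcal/mol; this step's own correction lies inside that range.

The finer rule puts the reaction energy with zero-point energy of a further step of the class at its electronic reaction energy less 4.0 kcal/mol, margin 0.3 kcal/mol, as far as that range reaches from the median; such a margin covers the correction alone and says nothing of how accurate either reaction energy is.

The coarser rule, worked on this step, gives -42.9 kcal/mol where the calculation has -43.3 kcal/mol: 0.4 kcal/mol apart, inside the coarser rule's margin of 1.4 kcal/mol.

The class's rule yields -39.1 kcal/mol less 4.0 kcal/mol, that is -43.1 kcal/mol, and leaves 0.2 kcal/mol to the computed -43.3 kcal/mol: inside the class's margin of 0.3 kcal/mol; here the class's rule comes nearer.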